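Around the reacting atoms of `C=[CH:5]/[N:6]=[C:4](/N)[NH:7]O>>N[C:4]#[N:6].C=[CH:5][NH:7]O` stand three groups: N6 carries a vinyl group through C5, C4 carries an amino group, and N7 carries a hydroxyl group and one hydrogen. The steps classed with this one are steps that start from one molecule, taken from a public data set and computed anew; they share one pattern of bonds with it: a carbon-nitrogen bond forms, two carbon-nitrogen bonds break and a carbon-nitrogen double bond becomes a triple bond. For the class it counts which bonds change and which of them share an atom, nothing else in the molecule; no member has more than 9 non-hydrogen atoms.

What is the starting molecule? It is a guanidine: C4 is bonded to three nitrogens, with a double bond to N6 and single bonds to N7 and to the amino nitrogen. C5 is the vinyl carbon joined to N6, and the other end of the vinyl group is a methylene.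

Which bonds change? The new bond is N7-C5. C5-N6 breaks, N7-C4 breaks, and C4-N6 rises to a triple bond. At the saddle point the reacting atoms C4, N6, C5 and N7 form a ring of four atoms.

What comes out? The one molecule gives two. The first is cyanamide, `[N:6]#[C:4]N`, in which C4 bears the amino group and N6 is a terminal nitrogen. The second is `C=[CH:5][NH:7]O`, a hydroxylamine in which N7 now bears the vinyl group through C5, beside its hydroxyl group and its hydrogen.

Geometries from B3LYP-D3(BJ)/def2-SVP; on them electronic energies in the gas phase, barriers from the minimum at the reactant end of the path. The barrier of this step: 81.8 kcal/mol at M06-2X/def2-TZVP; 80.1 kcal/mol at ωB97M-V/def2-TZVP; the move, -1.7 kcal/mol. For that change the class's median is -1.3 kcal/mol over 36 steps computed alike; eight of ten lie between -2.0 kcal/mol and -0.4 kcal/mol; this step lies inside that span. What to allow for on a next step of this class computed alike: 0.9 kcal/mol around the barrier at M06-2X/def2-TZVP with the class's median added, as in eight of ten or more of these steps. This step's own two misses: 1.7 kcal/mol with nothing added, 0.4 kcal/mol with the median added (80.5 kcal/mol against 80.1 kcal/mol); the second is within the allowance. This step is itself among the 36 steps counted.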